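`COC(=O)[C:6]1=[C:8](C=O)[N:9](C)[C:4](=[O:5])[C:3]1=[O:1]`

The five-membered ring of the reactant carries a methyl group on N9, a formyl group on C8 and a methyl ester group on C6, and its two adjacent carbonyl carbons, C4 and C3, bear O5 and O1: `COC(=O)[C:6]1=[C:8](C=O)[N:9](C)[C:4](=[O:5])[C:3]1=[O:1]>>COC(=O)[C:6](/[C:8](C=O)=[N:9]/C)=[C:3]=[O:1].[C-:4]#[O+:5]`. The step drawn here, read from left to right, is a loss of carbon monoxide from a pyrrole-2,3-dione to an imidoylketene. In the ring, C4 is the amide carbonyl carbon, bonded to N9 and C3, while C3 is a ketone carbon lying between C4 and C6. C6-C8 is the ring's carbon-carbon double bond. Two molecules stand on the product side. One is the open-chain imidoylketene, in which C6 bears the ester group and is joined to C8 and C3, and C8 bears the formyl group and N9. The other is carbon monoxide, made up of C4 and O5, drawn with a triple bond, a formal negative charge on C4 and a formal positive charge on O5. N9-C4 breaks and C4-C3 breaks, which opens the ring and removes C4 from it. No bond forms between atoms that are unbonded in the reactant. N9-C8 rises to a double bond, C3-C6 rises to a double bond, and C6-C8 drops to a single bond. In the ketene unit, C3 is doubly bonded to both C6 and O1. Electronic energies in the gas phase are used throughout; reaction energies are differences between the separate, relaxed molecules of the two sides; the two levels differ in how the energy is computed, not in the structures: the geometries are those of B3LYP-D3(BJ)/def2-SVP. For this step the calculation gives a reaction energy of 39.9 kcal/mol at B3LYP-D3(BJ)/def2-SVP and of 30.1 kcal/mol at B3LYP-D3(BJ)/def2-TZVP: a shift of -9.8 kcal/mol. Among the 226 steps counted for this class, the median shift is -9.1 kcal/mol, with eight of ten between -9.6 kcal/mol and -8.5 kcal/mol; among those counted, this step lies under that span. For a further step of this class, the estimate of the reaction energy at B3LYP-D3(BJ)/def2-TZVP is the value at B3LYP-D3(BJ)/def2-SVP less 9.1 kcal/mol, usually to within 0.6 kcal/mol, as far as that span reaches from the median; the margin is on the shift between the two levels alone, not on how accurate either level is. Worked on this step, 39.9 kcal/mol less 9.1 kcal/mol makes 30.8 kcal/mol; the calculation at B3LYP-D3(BJ)/def2-TZVP has 30.1 kcal/mol; the difference, 0.7 kcal/mol, is outside the margin.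

How often such an estimate holds was counted on some computed cases of the class; for further cases it may hold less often.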